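The question is what barrier, what bond lengths and what kind of transition state belong to the step `C[C:5]1=[C:1](c2cccc(Cl)c2)[CH2:6]O[CH2:7]1>>C[c:5]1[c:1](-c2cccc(Cl)c2)[cH:6]o[cH:7]1.[H][H]`.

The forecaster saw the structures, the bonds that change, the level and the medium, and it saw no energy, no length, no charge and no other number of the calculation. The step drawn here, read from left to right, is a loss of dihydrogen from a five-membered ring (a 1,4-elimination across the ring).

Start with the drawing. The reactant ring has five atoms, which are the oxygen, C6, C1, C5 and C7 in that order around the ring. C6 and C7 are the two saturated ring carbons. Each of them is bonded to the oxygen and bears two hydrogens, and one of these two leaves: H6 from C6 and H7 from C7. C6 is bonded to C1, and C7 is bonded to C5. C1 and C5 are joined by the ring double bond. C1 carries the chlorophenyl group, with the chlorine meta to C1, and C5 carries the methyl group. On the right of the arrow stand the product ring, in which C6 and C7 each keep one hydrogen, and dihydrogen. Of the bonds marked as changing, H6-H7 forms, and H6-C6 and C7-H7 break.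

The forecaster pictured H6 and H7 leaving together and joining while the electrons folded into the ring. It judged that a step of this type should be costly in itself. It argued that two strong carbon-hydrogen bonds on saturated carbons would have to stretch while the new bond between the hydrogens was still only partly made. The forecaster assumed that the methyl and chlorophenyl groups would do little directly, since they stand on the alkene carbons and the hydrogens leave from C6 and C7. It thought that the remote chlorine should barely register. It reasoned that the ring oxygen should help somewhat by donating into the new ring. The forecaster judged that a figure for the barrier should come from these points. For the geometry, the forecaster expected symmetric bond breaking. It reasoned that H6-C6 and C7-H7 should reach the same stretched length, and that neither would be broken at the saddle point. The forecaster concluded that the transition state would be neither early nor late, and that it would stand in the middle of the path.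

How high is the climb? The level is ωB97M-V/def2-TZVP//B3LYP-D3(BJ)/def2-SVP in the gas phase and the energies are given in electronic energy, unless something else is named; a barrier is counted from the reactant at its lowest located minimum. On the geometries optimised at B3LYP-D3(BJ)/def2-SVP, the saddle point's and those of the minima on both sides, the barrier in electronic energy above the reactant at its lowest located minimum in the gas phase comes to 51.1 kcal/mol at B3LYP-D3(BJ)/def2-SVP, 54.3 kcal/mol at B3LYP-D3(BJ)/6-31G(d), 52.8 kcal/mol at B3LYP-D3(BJ)/def2-TZVP, 51.1 kcal/mol at PBE0-D3(BJ)/def2-TZVP and 54.1 kcal/mol at ωB97M-V/def2-TZVP. The blind forecast of 58.0 kcal/mol for the barrier in electronic energy above the reactant at its lowest located minimum at ωB97M-V/def2-TZVP//B3LYP-D3(BJ)/def2-SVP in the gas phase came out 3.9 kcal/mol too high.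

For the step from end to end, the calculation arrives at a reaction energy in electronic energy between the separate, relaxed molecules of the two sides at ωB97M-V/def2-TZVP//B3LYP-D3(BJ)/def2-SVP in the gas phase that comes to 15.7 kcal/mol.

Now the lengths of the two bonds that break. The first of them runs from an H6-C6 distance of 1.11 Å at the reactant end of the path to an H6-C6 distance of 1.50 Å at the transition state. The forecast of 1.47 Å for H6-C6 came out 0.03 Å too short, which counts as a hit. The second runs from a C7-H7 distance of 1.11 Å at the reactant end of the path to a C7-H7 distance of 1.52 Å at the transition state. The forecast of 1.47 Å for C7-H7 came out 0.05 Å too short, which counts as a hit. The pair of departing hydrogens comes next, with an H6-H7 distance of 1.05 Å and an H6-H7 distance of 0.76 Å at the product end of the path.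

What does the saddle point look like beyond these distances? It has a single imaginary frequency of 1577i cm-1. H6-H7 makes up 52% of the stretching of the three forming and breaking bonds in the imaginary mode. H6-C6 makes up 24% of the stretching of the three forming and breaking bonds in the imaginary mode, and C7-H7 makes up 24% of the stretching of the three forming and breaking bonds in the imaginary mode. The path has a single stage.

Then the electrons. The bond orders are of Wiberg's kind, in the IAO basis and the charges are IAO charges, at B3LYP-D3(BJ)/def2-SVP. The optimised saddle point has a bond order of 0.46 for H6-C6 at the transition state and a bond order of 0.45 for C7-H7, with a bond order of 0.43 for H6-H7. Inside the ring stand a bond order of 1.20 for C6-C1, a bond order of 1.23 for C5-C7 and a bond order of 1.51 for C1-C5. The departing hydrogens carry charge as well: the calculation has 0.11 e on H6 at the reactant end of the path and 0.00 e on H6 at the transition state. For the other one it has 0.12 e on H7 at the reactant end of the path and 0.00 e on H7 at the transition state.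

How far have the bonds come? H6-C6 has covered 50% of the way to its product bond order, and C7-H7 has covered 51% of the way to its product bond order. H6-H7 has covered 43% of the way to its product bond order. C7-H7 and H6-C6 are about equally far along at the transition state, and along the path C7-H7 and H6-C6 change together. On average the three forming and breaking bonds stand at 48% of their change in bond order at the transition state, and the calculation has a synchronicity of 0.94 at the transition state. The blind forecast that the transition state would be central holds: the transition state is central.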